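`CCC(=O)c1cccc[c:9]1[N+:6]#[C-:1]`

The ring carbon C9 carries the isocyanide group through its nitrogen N6. N6 bears the formal plus charge, the end carbon C1 bears the formal minus, and the ring carbon next to C9 carries a propanoyl group. The step as drawn is `CCC(=O)c1cccc[c:9]1[N+:6]#[C-:1]>>CCC(=O)c1cccc[c:9]1[C:1]#[N:6]`. As drawn, from left to right, this step is a rearrangement of an isocyanide to a nitrile. Reading the two sides against each other, C9-N6 breaks and C9-C1 forms in the same step, while the ketone and the rest of the ring come through unchanged.

What should a chemist make of that before any calculation? The forecaster pictured a single sideways shift, with the ring bridging nitrogen and carbon. It reasoned that no bond to the ring would be entirely lost along the way. It expected that to keep the climb short of a full dissociation. It thought the three-centre arrangement and the rehybridising of C9 would still cost energy. The forecaster expected the ring to hold the barrier somewhat under a simple alkyl case. It thought the ketone's pull on the ring and its closeness to the moving group would roughly cancel, and it judged that the barrier would sit near that of a plain aryl case. The forecaster judged the nitrile to be clearly the more stable side. It reasoned that the product would have a true carbon-carbon single bond to the ring. It thought the isocyanide would suffer from separated formal charges and a weaker bond from ring to nitrogen. It expected the ring and the ketone to change this ordering only slightly.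

Now for the numbers: unless something else is named, an energy here is an electronic energy at ωB97M-V/def2-TZVP on geometries from B3LYP-D3(BJ)/def2-SVP in the gas phase, and a barrier is counted from the reactant at its lowest located minimum. To get across, the molecule has to pay a barrier of 37.0 kcal/mol in electronic energy above the reactant at its lowest located minimum at ωB97M-V/def2-TZVP//B3LYP-D3(BJ)/def2-SVP in the gas phase. The blind forecast of 36.0 kcal/mol for the barrier in electronic energy above the reactant at its lowest located minimum at ωB97M-V/def2-TZVP//B3LYP-D3(BJ)/def2-SVP in the gas phase lies 1.0 kcal/mol under the calculated value and counts as a hit.

That figure is a bare electronic one, and other kinds of energy can be read off the same saddle point. Zero-point energy is the energy of vibration that a molecule keeps even in its lowest state. Adding it gives a barrier of 35.4 kcal/mol in electronic energy with zero-point energy above the reactant at its lowest located minimum at ωB97M-V/def2-TZVP//B3LYP-D3(BJ)/def2-SVP in the gas phase. Next in line stands a barrier of 35.2 kcal/mol in enthalpy above the reactant at its lowest located minimum at ωB97M-V/def2-TZVP//B3LYP-D3(BJ)/def2-SVP in the gas phase. The step after that brings a barrier of 35.9 kcal/mol in free energy (harmonic, 1 atm) above the reactant at its lowest located minimum at ωB97M-V/def2-TZVP//B3LYP-D3(BJ)/def2-SVP in the gas phase. A change of reference state gives a barrier of 35.9 kcal/mol in free energy (harmonic, 1 M) above the reactant at its lowest located minimum at ωB97M-V/def2-TZVP//B3LYP-D3(BJ)/def2-SVP in the gas phase. Treating the soft vibrations differently gives a barrier of 35.8 kcal/mol in free energy (low modes after Grimme, 1 atm) above the reactant at its lowest located minimum at ωB97M-V/def2-TZVP//B3LYP-D3(BJ)/def2-SVP in the gas phase. With the other reference state, that treatment gives a barrier of 35.8 kcal/mol in free energy (low modes after Grimme, 1 M) above the reactant at its lowest located minimum at ωB97M-V/def2-TZVP//B3LYP-D3(BJ)/def2-SVP in the gas phase.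

What happens if the structures stay put and the method changes? On the geometries optimised at B3LYP-D3(BJ)/def2-SVP, the saddle point's and those of the minima on both sides, the barrier in electronic energy above the reactant at its lowest located minimum in the gas phase comes to 41.9 kcal/mol at B3LYP-D3(BJ)/def2-SVP, 40.7 kcal/mol at PBE0-D3(BJ)/def2-SVP, 38.3 kcal/mol at ωB97X-D/6-311+G(d,p), 41.8 kcal/mol at ωB97X-D/def2-SVP and 37.0 kcal/mol at ωB97M-V/def2-TZVP. Each of these can also be read as a shift from the method that made the geometries. First, set against B3LYP-D3(BJ)/def2-SVP, PBE0-D3(BJ)/def2-SVP//B3LYP-D3(BJ)/def2-SVP lowers the barrier, counted from the reactant at its lowest located minimum, by 1.2 kcal/mol, both in electronic energy in the gas phase. Next, set against B3LYP-D3(BJ)/def2-SVP, ωB97X-D/def2-SVP//B3LYP-D3(BJ)/def2-SVP moves the barrier, counted from the reactant at its lowest located minimum, by 0.1 kcal/mol, which counts as about the same, both in electronic energy in the gas phase. Then, set against B3LYP-D3(BJ)/def2-SVP, ωB97X-D/6-311+G(d,p)//B3LYP-D3(BJ)/def2-SVP lowers the barrier, counted from the reactant at its lowest located minimum, by 3.6 kcal/mol, both in electronic energy in the gas phase.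

The continuum solvent models come last. Going from the gas phase to a conductor-like polarizable continuum model of acetonitrile at B3LYP-D3(BJ)/def2-SVP, in electronic energy, moves the barrier, counted from the reactant at its lowest located minimum, by 0.8 kcal/mol, which counts as about the same, and going from the gas phase to the SMD (solvation model based on density) continuum model of acetonitrile at B3LYP-D3(BJ)/def2-SVP, in electronic energy, moves the barrier, counted from the reactant at its lowest located minimum, by 0.3 kcal/mol, which counts as about the same. Going from the gas phase to a conductor-like polarizable continuum model of toluene at B3LYP-D3(BJ)/def2-SVP, in electronic energy, moves the barrier, counted from the reactant at its lowest located minimum, by 0.4 kcal/mol, which counts as about the same, and going from the gas phase to the SMD (solvation model based on density) continuum model of toluene at B3LYP-D3(BJ)/def2-SVP, in electronic energy, moves the barrier, counted from the reactant at its lowest located minimum, by 0.2 kcal/mol, which counts as about the same.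

Past the saddle point the step runs on to the nitrile. The step ends with a -20.0 kcal/mol reaction energy in electronic energy between the minima at the two ends of the path at ωB97M-V/def2-TZVP//B3LYP-D3(BJ)/def2-SVP in the gas phase. Alongside it stands a -19.3 kcal/mol reaction energy in electronic energy between the minima at the two ends of the path at B3LYP-D3(BJ)/def2-SVP in the gas phase. The third figure for this end of the step is a -20.0 kcal/mol reaction energy in electronic energy between the separate, relaxed molecules of the two sides at ωB97M-V/def2-TZVP//B3LYP-D3(BJ)/def2-SVP in the gas phase. The blind forecast of -22.0 kcal/mol for the reaction energy in electronic energy between the separate, relaxed molecules of the two sides at ωB97M-V/def2-TZVP//B3LYP-D3(BJ)/def2-SVP in the gas phase lies 2.0 kcal/mol under the calculated value and counts as a hit.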